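Which of two ring shapes, chair or boat, gives the lower barrier for the rearrangement of `C=COC/C=C/c1cccc(C(F)(F)F)c1`, and by how much?

The answer starts from the groups on the reacting atoms, as seen in `FC(F)(F)c1cccc(/[CH:3]=[CH:4]/[CH2:6][O:1][CH:8]=[CH2:7])c1`. C3 carries the aryl ring, whose trifluoromethyl group stands meta to this link, and C3 is double-bonded to C4. C4 is joined to the methylene carbon C6, and C6 to O1. O1 carries a vinyl group through C8, and the far end of that group, C7, is an unsubstituted methylene end.

Drawn for the boat path, the rearrangement is `FC(F)(F)c1cccc(/[CH:3]=[CH:4]/[CH2:6][O:1][CH:8]=[CH2:7])c1>>FC(F)(F)c1cccc([C@H:3]([CH2:7][CH:8]=[O:1])[CH:4]=[CH2:6])c1`. On both paths C7-C3 forms and O1-C6 breaks. C8-O1 and C6-C4 each rise to a double bond, while C7-C8 and C4-C3 each drop to a single bond. The fork lies in the shape alone: at the transition state the reacting atoms form a ring of six atoms, a chair on one path and a boat on the other. The chair path ends in `[CH2:6]=[CH:4][C@H:3]([CH2:7][CH:8]=[O:1])c1cccc(C(F)(F)F)c1` and the boat path in `[CH2:6]=[CH:4][C@@H:3]([CH2:7][CH:8]=[O:1])c1cccc(C(F)(F)F)c1`, two drawings that are mirror images, but the hand drawn is arbitrary, as each path gives both enantiomers.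

From the structures the forecaster expected that the chair path would have the lower barrier. It reasoned that the boat would bring C7 and C3 with their hydrogens into an eclipsed arrangement and would press the two partial double bonds together, with repulsion between their electron clouds. The forecaster argued that the aryl group on C3 would stand away from the vinyl part in the chair and nearer the ring in the boat. It judged that the trifluoromethyl group would act equally on both shapes. The forecaster expected that the gap between the two barriers would be the one usual for a simple open-chain ether with one aryl group at its end.

For the energies that come next, unless the sentence names something else, read every energy as electronic energy at ωB97M-V/def2-TZVP on geometries from B3LYP-D3(BJ)/def2-SVP in the gas phase and every barrier as measured from the reactant at its lowest located minimum. As for the order of the two barriers, the blind forecast that the chair path would have the lower barrier holds: the barrier in electronic energy above the reactant at its lowest located minimum at ωB97M-V/def2-TZVP//B3LYP-D3(BJ)/def2-SVP in the gas phase on the boat path, 38.2 kcal/mol, is higher than that on the chair path, 33.8 kcal/mol. The blind forecast of 5.0 kcal/mol for the gap by which the chair path would lie below the other, both barriers taken in electronic energy above the reactant at its lowest located minimum at ωB97M-V/def2-TZVP//B3LYP-D3(BJ)/def2-SVP in the gas phase, came out 0.6 kcal/mol too large, which counts as a hit.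

The chair path is favoured over the boat path, of the paths computed, and the barrier in electronic energy above the reactant at its lowest located minimum at ωB97M-V/def2-TZVP//B3LYP-D3(BJ)/def2-SVP in the gas phase of the boat path lies 4.4 kcal/mol above that of the chair path. A second pair of energies comes with the geometries themselves: the barrier in electronic energy above the reactant at its lowest located minimum at B3LYP-D3(BJ)/def2-SVP in the gas phase on the boat path, 31.9 kcal/mol, is higher than that on the chair path, 28.7 kcal/mol. Between the two products, the reaction energy in electronic energy between the reactant and the product, each at its lowest located minimum at ωB97M-V/def2-TZVP//B3LYP-D3(BJ)/def2-SVP in the gas phase on the chair path, -14.6 kcal/mol, and that on the boat path, -14.6 kcal/mol, are about the same.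

Now the saddle points themselves. By bond order is meant the Wiberg bond order in the IAO basis, at B3LYP-D3(BJ)/def2-SVP. The transition state is central in both paths.

The chair saddle point has 2.38 Å for C7-C3 and 1.99 Å for O1-C6 at the chair transition state. The two forming and breaking bonds have made 45% of their change in bond order on average. O1-C6 is further along than C7-C3 at the chair transition state, with a synchronicity of 0.67 at the chair transition state.

The boat saddle point has 2.46 Å for C7-C3 and 2.05 Å for O1-C6 at the boat transition state. The two forming and breaking bonds have made 46% of their change in bond order on average. At the boat transition state, C7-C3 is less advanced than O1-C6, with a synchronicity of 0.60 at the boat transition state.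

Set side by side, the mean share of their change in bond order that the two forming and breaking bonds have made at the chair transition state, 45%, and that at the boat transition state, 46%, are about the same. Taking the balance between the two bonds next, the synchronicity at the boat transition state, 0.60, is smaller than that at the chair transition state, 0.67. For the breaking bond, O1-C6 at the boat transition state, 2.05 Å, is longer than that bond at the chair transition state, 1.99 Å. For the forming bond, C7-C3 at the boat transition state, 2.46 Å, is longer than that bond at the chair transition state, 2.38 Å.

Does the C7-C3 distance at the transition state go along with the barrier here?

In this pair the lower barrier in electronic energy above the reactant at its lowest located minimum at ωB97M-V/def2-TZVP//B3LYP-D3(BJ)/def2-SVP in the gas phase goes with the shorter C7-C3 distance at the transition state.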